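Look at the atoms that will react. In `[CH:8]#[N+:3][NH-:7]`, C8 carries one hydrogen and a triple bond to the positively charged N3, and N3 is bonded to N7, which carries one hydrogen and the negative charge. In `c1coc([C:4]#[CH:9])n1`, C9 is the terminal alkyne carbon with its hydrogen, and C4 carries the oxazole ring, joined at the ring carbon between oxygen and nitrogen. Written out, the step is `[CH:8]#[N+:3][NH-:7].c1coc([C:4]#[CH:9])n1>>c1coc(-[c:4]2[cH:8][n:3][nH:7][cH:9]2)n1`. The step drawn here, read from left to right, is a 1,3-dipolar cycloaddition of a nitrile imine to an alkyne. Which bonds must form? C8-C4 and N7-C9 form, and that closes a ring of five atoms: C4, C8, N3, N7 and C9.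

What should that cost? The forecaster reasoned that this dipole was very reactive and that its frontier gap to an alkyne was small. It thought that the oxazole ring should help by lowering the alkyne's empty orbital. The forecaster judged that C8 landing on the substituted carbon C4 would be the less natural pairing, which would put this path a little above the best orientation. And how much energy should come out? The forecaster reasoned that two pi bonds of a high-energy dipole and a triple bond would give way to two strong sigma bonds and a new aromatic ring. It expected a very large release of energy.

How high is the climb, then? The setting, unless another is named: electronic energy, ωB97M-V/def2-TZVP//B3LYP-D3(BJ)/def2-SVP, the gas phase, with a barrier measured from the separated molecules. The calculation finds a barrier of 4.8 kcal/mol at ωB97M-V/def2-TZVP//B3LYP-D3(BJ)/def2-SVP in the gas phase, in electronic energy, above the separated molecules. The blind forecast of 10.0 kcal/mol for the barrier in electronic energy above the separated molecules at ωB97M-V/def2-TZVP//B3LYP-D3(BJ)/def2-SVP in the gas phase turned out 5.2 kcal/mol too high.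

Now you change the kind of energy. With zero-point energy included, you get a barrier of 5.8 kcal/mol at ωB97M-V/def2-TZVP//B3LYP-D3(BJ)/def2-SVP in the gas phase, in electronic energy with zero-point energy, above the separated molecules. What is the enthalpy of activation? It is the difference in heat content between the saddle point and the separated molecules at constant pressure. For this step you read a barrier of 5.3 kcal/mol at ωB97M-V/def2-TZVP//B3LYP-D3(BJ)/def2-SVP in the gas phase, in enthalpy, above the separated molecules. Free energy comes next, with a barrier of 17.0 kcal/mol at ωB97M-V/def2-TZVP//B3LYP-D3(BJ)/def2-SVP in the gas phase, in free energy (harmonic, 1 atm), above the separated molecules. Treat the low modes differently and you have a barrier of 17.5 kcal/mol at ωB97M-V/def2-TZVP//B3LYP-D3(BJ)/def2-SVP in the gas phase, in free energy (low modes after Grimme, 1 atm), above the separated molecules. What does the standard state do? The harmonic treatment gives a barrier of 15.1 kcal/mol at ωB97M-V/def2-TZVP//B3LYP-D3(BJ)/def2-SVP in the gas phase, in free energy (harmonic, 1 M), above the separated molecules. The low-mode treatment gives a barrier of 15.6 kcal/mol at ωB97M-V/def2-TZVP//B3LYP-D3(BJ)/def2-SVP in the gas phase, in free energy (low modes after Grimme, 1 M), above the separated molecules.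

Keep the geometries and change the method. One set of structures, the saddle point and the minima on both sides as optimised at B3LYP-D3(BJ)/def2-SVP, gives a barrier in electronic energy above the separated molecules in the gas phase of 2.4 kcal/mol at B3LYP-D3(BJ)/def2-SVP, 5.7 kcal/mol at M06-2X/def2-TZVP, 4.5 kcal/mol at ωB97X-D/def2-SVP and 4.8 kcal/mol at ωB97M-V/def2-TZVP. Take the shifts one at a time. With B3LYP-D3(BJ)/def2-SVP as the reference, M06-2X/def2-TZVP//B3LYP-D3(BJ)/def2-SVP gives a barrier, counted from the separated molecules, that is 3.3 kcal/mol higher, in electronic energy in the gas phase. Beside it, with B3LYP-D3(BJ)/def2-SVP as the reference, ωB97X-D/def2-SVP//B3LYP-D3(BJ)/def2-SVP gives a barrier, counted from the separated molecules, that is 2.1 kcal/mol higher, in electronic energy in the gas phase.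

What happens once a continuum surrounds the molecules? Going from the gas phase to a conductor-like polarizable continuum model of acetonitrile at B3LYP-D3(BJ)/def2-SVP, in electronic energy, raises the barrier, counted from the separated molecules, by 3.2 kcal/mol, and going from the gas phase to the SMD (solvation model based on density) continuum model of acetonitrile at B3LYP-D3(BJ)/def2-SVP, in electronic energy, raises the barrier, counted from the separated molecules, by 2.1 kcal/mol. Change the solvent, and going from the gas phase to a conductor-like polarizable continuum model of toluene at B3LYP-D3(BJ)/def2-SVP, in electronic energy, raises the barrier, counted from the separated molecules, by 1.7 kcal/mol, while going from the gas phase to the SMD (solvation model based on density) continuum model of toluene at B3LYP-D3(BJ)/def2-SVP, in electronic energy, moves the barrier, counted from the separated molecules, by 0.6 kcal/mol: the two values count as about the same.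

Where does the step lead? The path ends with a -110.5 kcal/mol reaction energy at ωB97M-V/def2-TZVP//B3LYP-D3(BJ)/def2-SVP in the gas phase, in electronic energy, between the minima at the two ends of the path. The geometry's own method gives a -106.4 kcal/mol reaction energy at B3LYP-D3(BJ)/def2-SVP in the gas phase, in electronic energy, between the minima at the two ends of the path. The step also has a -117.0 kcal/mol reaction energy at ωB97M-V/def2-TZVP//B3LYP-D3(BJ)/def2-SVP in the gas phase, in electronic energy, between the separate, relaxed molecules of the two sides. The blind forecast of -75.0 kcal/mol for the reaction energy in electronic energy between the separate, relaxed molecules of the two sides at ωB97M-V/def2-TZVP//B3LYP-D3(BJ)/def2-SVP in the gas phase turned out 42.0 kcal/mol too high.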